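How high is the barrier of the step `C/[CH:4]=[CH:3]/[C+](Cl)[CH:9]=[CH2:7]>>C[C@@H:4]1[CH2:7][CH+:9]C(Cl)=[CH:3]1`? The step drawn here, read from left to right, is a 4 pi electrocyclic ring closure of a pentadienyl cation. The drawing gives a chain of five carbons: C4 carries the methyl group, C7 is the methylene end, and the carbon between C3 and C9 carries the chlorine and the formal positive charge. One bond forms, C7-C4, and none breaks. The drawn product holds a five-membered carbon ring bearing a methyl group and a chlorine. In that ring the positive charge stands on C9, and the chlorine-bearing carbon is double-bonded to C3. C7-C9 drops to a single bond, and C3-C4 drops to a single bond.

Several questions are open at this point. How close are C7 and C4 at the saddle point? How much of the new bond exists there, and what remains of the two drawn double bonds? Does charge gather at the ends of the chain as they meet?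

The charges are IAO charges and the bond orders are of Wiberg's kind, in the IAO basis, at B3LYP-D3(BJ)/def2-SVP. The optimised saddle point has a C7-C4 distance of 2.09 Å at the transition state, set against a C7-C4 distance of 1.54 Å at the product end of the path. The same structure carries a C7-C4 bond order of 0.44 at the transition state. C7-C4 has made 42% of its change in bond order. The two drawn double bonds appear there with a C7-C9 bond order of 1.43 and a C3-C4 bond order of 1.33. The saddle point is central, and the path runs in one stage.

The chain ends come next. The methylene end carries a charge of -0.15 e on C7 at the reactant end of the path and then a charge of -0.19 e on C7 at the transition state. The methyl-bearing end carries a charge of 0.05 e on C4 at the reactant end of the path and then a charge of -0.01 e on C4 at the transition state.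

The remaining questions concern energy. The level is ωB97X-D/def2-TZVP//B3LYP-D3(BJ)/def2-SVP in the gas phase and the energies are given in electronic energy, unless something else is named; a barrier is counted from the reactant at its lowest located minimum. The climb to the saddle point comes out as a 15.2 kcal/mol barrier in electronic energy above the reactant at its lowest located minimum at ωB97X-D/def2-TZVP//B3LYP-D3(BJ)/def2-SVP in the gas phase. The step ends with a -6.3 kcal/mol reaction energy in electronic energy between the separate, relaxed molecules of the two sides at ωB97X-D/def2-TZVP//B3LYP-D3(BJ)/def2-SVP in the gas phase.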